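Let us put the step on the board: `N#C[C:9]([CH:6]=[CH2:1])=[CH2:2].N#C[CH:7]=[CH2:8]>>N#C[C:9]1=[CH:6][CH2:1][C@@H:7](C#N)[CH2:8][CH2:2]1`. The forecaster thought of the two cyano groups before anything else: with one on each molecule, the electronic match should be poor. As drawn, from left to right, this step is a Diels-Alder reaction. Partner A is `[CH2:1]=[CH:6][C:9](=[CH2:2])C#N`, which bears C1, C2, C6 and C9, and partner B is `[CH2:8]=[CH:7]C#N`, which bears C7 and C8. Reading the drawing, C1-C7 and C2-C8 form and a ring of six carbons closes. C6-C9 rises to a double bond. C1-C6 drops to a single bond, C9-C2 drops to a single bond and C7-C8 drops to a single bond.

The forecaster reasoned that neither partner would be a strong donor. It reasoned that the stabilisation that lowers such barriers would stay weak, and that the barrier would sit somewhat above that of an unsubstituted diene with an unsubstituted alkene. The forecaster expected the two forming bonds to differ in length. The cyano group on partner B should make C8 the carbon with the larger terminal coefficient. The forecaster mistook the terminal C2 next to the cyano-bearing C9 for the more nucleophilic end, though that cyano group makes it the electrophilic end. The forecaster concluded that C2-C8 should be the shorter bond and that C1-C7 should be the longer. The forecaster pictured a step neither strongly exothermic nor strongly polarised. It concluded that the transition state should be central, midway along the path.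

Now we open the calculation and stand at the saddle point, which has a single imaginary frequency of 450i cm-1. Take C1-C7 on the board: the optimised structure has C1-C7 at 2.54 Å at the transition state. The forecast of 2.35 Å for C1-C7 proved 0.19 Å too short. The other forming bond comes in with C2-C8 at 2.07 Å. The forecast of 2.20 Å for C2-C8 proved 0.13 Å too long, which counts as a hit. For scale we look down the path, where the ring ends with C1-C7 at 1.56 Å at the product end of the path and C2-C8 at 1.54 Å.

The bond orders are of Wiberg's kind, in the IAO basis and the charges are IAO charges, at B3LYP-D3(BJ)/def2-SVP. Back at the transition state, how far have the new bonds come? The two of them carry a bond order of 0.24 for C1-C7 at the transition state and a bond order of 0.45 for C2-C8. C1-C7 has made 25% of its change in bond order, and C2-C8 has made 45% of its change in bond order. The two forming bonds have made 35% of their change in bond order on average. The blind forecast that the transition state would be central does not hold: the saddle point is early. The path has a single stage, with a synchronicity of 0.70 at the transition state. The chain of partner A holds a bond order of 1.27 for C6-C9 at the transition state, a bond order of 1.63 for C1-C6 and a bond order of 1.39 for C9-C2. Partner B has a bond order of 1.46 for C7-C8.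

We come to the energy. The setting, unless another is named: electronic energy, ωB97X-D/def2-SVP//B3LYP-D3(BJ)/def2-SVP, the gas phase, with a barrier measured from the separated molecules. Now the frontier orbitals. The gap from the HOMO of partner B to the LUMO of partner A at B3LYP-D3(BJ)/def2-SVP, 6.0 eV, is larger than the gap from the HOMO of partner A to the LUMO of partner B at B3LYP-D3(BJ)/def2-SVP, 5.5 eV. What do the two shapes at the saddle point cost? The electronic distortion energy of partner B at B3LYP-D3(BJ)/def2-SVP in the gas phase, 8.6 kcal/mol, is smaller than that of partner A, 17.3 kcal/mol. Against that cost stands an electronic interaction energy of -14.5 kcal/mol between the two distorted partners at the transition state at B3LYP-D3(BJ)/def2-SVP in the gas phase. Over the whole step the calculation gives a -55.6 kcal/mol reaction energy at ωB97X-D/def2-SVP//B3LYP-D3(BJ)/def2-SVP in the gas phase, in electronic energy, between the separate, relaxed molecules of the two sides. At this level, the step is more exothermic than the forecaster pictured. How high is the climb itself? One set of structures, the saddle point and the minima on both sides as optimised at B3LYP-D3(BJ)/def2-SVP, gives a barrier in electronic energy above the separated molecules in the gas phase of 11.5 kcal/mol at B3LYP-D3(BJ)/def2-SVP, 10.6 kcal/mol at B3LYP-D3(BJ)/6-31G(d), 14.3 kcal/mol at M06-2X/6-31G(d), 18.3 kcal/mol at ωB97X-D/def2-TZVP and 15.8 kcal/mol at ωB97X-D/def2-SVP. The blind forecast of 20.5 kcal/mol for the barrier in electronic energy above the separated molecules at ωB97X-D/def2-SVP//B3LYP-D3(BJ)/def2-SVP in the gas phase proved 4.7 kcal/mol too high. On the same geometries the more reliable ωB97M-V/def2-TZVP gives this step a barrier of 18.7 kcal/mol and a reaction energy of -48.8 kcal/mol.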